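`C[CH:8]=[N+:4]=[N-:9].CCC[C:1]1=[CH:7]CCC1`

Five atoms, C8, N4, N9, C7 and C1, make up the ring in which the bonds change at the saddle point of this step: `C[CH:8]=[N+:4]=[N-:9].CCC[C:1]1=[CH:7]CCC1>>CCC[C@:1]12CCC[C@H:7]1[N:9]=[N:4][C@H:8]2C`.

As drawn, from left to right, this step is a 1,3-dipolar cycloaddition of a diazo compound to an alkene.

Which atoms meet? C8 carries a methyl group and is joined to N4, and N9 stands at the end of the chain of three. C1 carries a propyl chain, C7 carries one hydrogen, and a double bond in the ring of the alkene joins the two. Two bonds form: C8-C1 and N9-C7. As drawn, C1-C7 drops to a single bond, and C8-N4 drops to a single bond.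

Where do the structures come from? The saddle point and the minima on both sides were optimised at B3LYP-D3(BJ)/def2-SVP. Every other level here is a single point on those geometries.

What, then, does going from the geometry's own level to each of the others do to the barrier? The setting, unless another is named: electronic energy, B3LYP-D3(BJ)/def2-SVP, the gas phase, with a barrier measured from the separated molecules. Start with the first of the single points. With B3LYP-D3(BJ)/def2-SVP as the reference, B3LYP/6-31G(d)//B3LYP-D3(BJ)/def2-SVP gives a barrier, counted from the separated molecules, that is 7.9 kcal/mol higher, in electronic energy in the gas phase. The next two levels share a functional and differ in basis set. With B3LYP-D3(BJ)/def2-SVP as the reference, M06-2X/6-311+G(d,p)//B3LYP-D3(BJ)/def2-SVP gives a barrier, counted from the separated molecules, that is 2.7 kcal/mol higher, in electronic energy in the gas phase. With B3LYP-D3(BJ)/def2-SVP as the reference, M06-2X/def2-TZVP//B3LYP-D3(BJ)/def2-SVP gives a barrier, counted from the separated molecules, that is 5.5 kcal/mol higher, in electronic energy in the gas phase. The remaining level keeps that last basis set and has a functional of its own. With B3LYP-D3(BJ)/def2-SVP as the reference, ωB97M-V/def2-TZVP//B3LYP-D3(BJ)/def2-SVP gives a barrier, counted from the separated molecules, that is 3.7 kcal/mol higher, in electronic energy in the gas phase.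

How high is the barrier itself at each level? In the calculation, keeping the structures of the saddle point and of the minima on both sides as B3LYP-D3(BJ)/def2-SVP gave them, the barrier in electronic energy above the separated molecules in the gas phase is 12.9 kcal/mol at B3LYP-D3(BJ)/def2-SVP, 20.8 kcal/mol at B3LYP/6-31G(d), 15.6 kcal/mol at M06-2X/6-311+G(d,p), 18.4 kcal/mol at M06-2X/def2-TZVP and 16.6 kcal/mol at ωB97M-V/def2-TZVP.

Now the reaction energies, in the same order of levels. The geometry's own level yields a -34.6 kcal/mol reaction energy in electronic energy between the separate, relaxed molecules of the two sides at B3LYP-D3(BJ)/def2-SVP in the gas phase. The first single point yields a -28.4 kcal/mol reaction energy in electronic energy between the separate, relaxed molecules of the two sides at B3LYP/6-31G(d)//B3LYP-D3(BJ)/def2-SVP in the gas phase. Of the pair with the shared functional, the first level comes with a -41.0 kcal/mol reaction energy in electronic energy between the separate, relaxed molecules of the two sides at M06-2X/6-311+G(d,p)//B3LYP-D3(BJ)/def2-SVP in the gas phase. Its partner comes with a -37.3 kcal/mol reaction energy in electronic energy between the separate, relaxed molecules of the two sides at M06-2X/def2-TZVP//B3LYP-D3(BJ)/def2-SVP in the gas phase. The remaining level closes the series with a -41.5 kcal/mol reaction energy in electronic energy between the separate, relaxed molecules of the two sides at ωB97M-V/def2-TZVP//B3LYP-D3(BJ)/def2-SVP in the gas phase.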